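`CCC(=O)[N:9]=[S@@:7](C)[CH2:3][C:8](C)=[CH2:2]`

Let us read the board slowly. S7 carries a methyl group, the allylic carbon C3 and a double bond to N9. N9 carries a propanoyl group, so its carbonyl carbon sits right next to the nitrogen. C3 leads on to C8, which bears a methyl group and a double bond to the methylene end C2. The atoms S7, C3, C8 and C2 make a chain, and N9 hangs on the sulfur end of it.

The reaction on the board is `CCC(=O)[N:9]=[S@@:7](C)[CH2:3][C:8](C)=[CH2:2]>>CCC(=O)[N:9]([CH2:2][C:8](C)=[CH2:3])[S:7]C`.

The step drawn here, read from left to right, is a [2,3] rearrangement of an allyl sulfilimine to an N-allyl sulfenamide.

In the drawn product N9 carries the propanoyl group, the allyl unit and S7, and S7 keeps its methyl group. So C2-N9 forms and C3-S7 breaks. In the drawing C2-C8 and S7-N9 each drop to a single bond while C8-C3 rises to a double bond.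

From these structures alone one would expect one concerted stage with no intermediate. The forecaster judged that the weak C3-S7 bond and the nearby nitrogen should keep the barrier moderate, and that the acyl group on N9 would raise it somewhat. The forecaster reasoned that C3-S7 would be long and weak, and that it should stretch well ahead of the approach of N9 to C2. The forecaster concluded that a clearly exothermic step with a weak bond breaking first should pass an early transition state, and that the new bond to N9 would still be long there.

Now we follow the path from the reactant end toward the product end. One convention for the board: unless something else is named, barriers are counted from the minimum at the reactant end of the path and given in electronic energy, in the gas phase, at B3LYP-D3(BJ)/def2-SVP. Beside that, the charges are IAO charges and the bond orders are of Wiberg's kind, in the IAO basis.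

We begin with C2-N9 and C3-S7, where the point at 1% of the stretch of the path in which the bonds change has an electronic energy at B3LYP-D3(BJ)/def2-SVP in the gas phase of 3.3 kcal/mol above the minimum at the reactant end of the path, with 2.92 Å for C2-N9 (bond order 0.02), 1.95 Å for C3-S7 (0.79).

Where does the transition state lie?

The transition state is reached at 55% of the stretch of the path in which the bonds change. As for its character, the blind forecast that the transition state would be early does not hold: at the transition state the two forming and breaking bonds stand, on average, at 47% of their change in bond order; under 40% counts as early and over 60% as late, so it is central; the per cent of the stretch measures something else, the place on the way.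

Which of C2-N9 and C3-S7 moves first?

The blind forecast that C3-S7 would change before C2-N9 along the path holds: along the path C2-N9 lags behind C3-S7. In numbers, C3-S7 has made half of its change by 44% of the stretch of the path in which the bonds change, and C2-N9 has made half of its change by 70% of that stretch.

How many stages does the path have?

The blind forecast that the path would run in one stage holds: the path has a single stage.

Past the saddle point we return to C2-N9 and C3-S7, where the point at 77% of the stretch of the path in which the bonds change has an electronic energy at B3LYP-D3(BJ)/def2-SVP in the gas phase of 8.4 kcal/mol above the minimum at the reactant end of the path, with 1.92 Å for C2-N9 (bond order 0.61), 2.73 Å for C3-S7 (0.13).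

The point at 77% of that stretch is not the path's end: its energy stands 31.8 kcal/mol above the minimum at the product end of the path. The calculation gives a -23.4 kcal/mol reaction energy between the minima at the two ends of the path, in electronic energy at B3LYP-D3(BJ)/def2-SVP in the gas phase.

How high is the saddle point?

The climb comes out as a 24.3 kcal/mol barrier above the minimum at the reactant end of the path, in electronic energy at ωB97M-V/def2-TZVP//B3LYP-D3(BJ)/def2-SVP in the gas phase. Beside it stands a 12.5 kcal/mol barrier above the minimum at the reactant end of the path, in electronic energy at B3LYP-D3(BJ)/def2-SVP in the gas phase. The blind forecast of 21.0 kcal/mol for the barrier in electronic energy above the minimum at the reactant end of the path at B3LYP-D3(BJ)/def2-SVP in the gas phase was 8.5 kcal/mol too high. The def2-SVP basis is too small for the bonds of oxidised sulfur. This step's reaction energy is better taken from ωB97M-V/def2-TZVP, which on the same geometries gives -16.2 kcal/mol.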